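Notes to self on this step, as drawn: `[N-:1]=[N+:2]=[O:6].CCOC[C:5]#[CH:9]>>CCOC[c:5]1[n:1][n:2][o:6][cH:9]1`. On the alkyne `[CH:9]#[C:5]COCC`, C5 carries a methylene group that leads on through an ether oxygen to an ethyl group, and C9 carries a lone hydrogen. The other molecule, `[N-:1]=[N+:2]=[O:6]`, is a bare chain of three atoms, N1, N2 and O6, with a negative formal charge on N1 and a positive one on N2. The step drawn here, read from left to right, is a 1,3-dipolar cycloaddition of nitrous oxide to an alkyne. Two bonds form: O6-C9 joins the oxygen end of the chain to the hydrogen-bearing alkyne carbon, and N1-C5 joins the nitrogen end to the substituted alkyne carbon. No bond between labelled atoms breaks as drawn. The product `CCOC[c:5]1[cH:9][o:6][n:2][n:1]1` is a single molecule built on a five-membered ring, running C5, N1, N2, O6, C9 and back to C5. C9-C5 is a triple bond on the reactant side and a ring bond on the product side. O6-N2 and N2-N1, both double as drawn in the reactant, are ring bonds of the product, which carries no formal charges. A single level serves throughout, B3LYP-D3(BJ)/def2-SVP in the gas phase, for geometries and harmonic frequencies too; the class is one in which two molecules become one; each reaction energy is the difference between the separate, relaxed molecules of the two sides: what the product side has, less what the reactant side has. The correction of this step is +3.7 kcal/mol: its reaction energy is -45.5 kcal/mol in electronic energy and -41.8 kcal/mol with zero-point energy. Zero-point energy is what vibrations hold even at absolute zero, and the correction is its change from the reactant side to the product side; one molecule made from two has more vibrations than the two had together. Over all 30,156 computed steps in which two molecules become one, whatever their class, none larger than 28 non-hydrogen atoms, the median of the corrections is +4.5 kcal/mol and four in five fall between +3.4 kcal/mol and +5.6 kcal/mol; for a step whose class is not counted, that gives the rule by the count of molecules: electronic reaction energy plus 4.5 kcal/mol, margin 1.1 kcal/mol. That margin comes from the classes counted, most of them cycloadditions, and holds less often outside them. +3.6 kcal/mol is the median correction of 119 counted steps of this one class; four in five of them lie from +3.3 kcal/mol to +3.8 kcal/mol; the step told here stands inside that range. The reaction energy with zero-point energy of a further step of this class is estimated as its electronic reaction energy plus 3.6 kcal/mol, the margin being 0.3 kcal/mol, that range's farthest reach from its median, which covers at least four in five of the counted steps; it is the correction's spread that the margin measures: how accurate the reaction energy is at this level is another matter. This step by the count of molecules: -41.0 kcal/mol, against -41.8 kcal/mol from the calculation, a gap of 0.8 kcal/mol, inside the count's margin of 1.1 kcal/mol. The class's rule yields -45.5 kcal/mol plus 3.6 kcal/mol, that is -41.9 kcal/mol, and leaves 0.1 kcal/mol to the computed -41.8 kcal/mol: inside the class's margin of 0.3 kcal/mol; of the two the class's rule lands nearer.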